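Three bonds occupy us in `O=[N+]([O-])c1ccc(C[C:4]#[CH:2])cc1.Cl[B:7](Cl)[Cl:9]>>O=[N+]([O-])c1ccc(C/[C:4](=[CH:2]/[B:7](Cl)Cl)[Cl:9])cc1`. C2-B7 forms, C4-Cl9 forms, and B7-Cl9 breaks. C2 carries a hydrogen, and C4 carries the methylene group that links it to the ring with the nitro group. The step drawn here, read from left to right, is a haloboration of an alkyne, boron and the halogen adding to one side over four centres. Partner A is `[CH:2]#[C:4]Cc1ccc([N+](=O)[O-])cc1`, which bears C2 and C4, and partner B is `Cl[B:7](Cl)[Cl:9]`, which bears B7 and Cl9.

Let us follow the atoms on the board. Cl9 starts on B7 and ends on C4, and B7 itself ends on C2. So what do we want to know? How long are the three bonds at the saddle point? Has one of the two new bonds come further than the other? Which partner hands over charge? And what does it cost to bend each partner into shape?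

We take the one bond that exists at the start: the calculation has B7-Cl9 measuring 1.75 Å at the reactant end of the path. The two new bonds end up as C2-B7 measuring 1.54 Å at the product end of the path and C4-Cl9 measuring 1.74 Å. In between, the optimised saddle point has lengths of 1.66 Å for C2-B7 and 2.47 Å for C4-Cl9 and 1.95 Å for B7-Cl9 at the transition state.

How far has each bond come? Charges are IAO charges and bond orders are Wiberg bond orders in the IAO basis, at B3LYP-D3(BJ)/def2-SVP. On that scale, C2-B7 stands at 68% of its change in bond order at the transition state, and C4-Cl9 stands at 23% of its change in bond order. For the bond that breaks, B7-Cl9 stands at 35% of its change in bond order. Setting the bonds side by side, at the transition state, C4-Cl9 is less advanced than C2-B7, and at the transition state, B7-Cl9 is less advanced than C2-B7. Where on the path are we, then? On average the three forming and breaking bonds stand at 42% of their change in bond order at the transition state, and the saddle point is central.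

Now the direction of the charge. Partner A has given up 0.36 e of charge at the transition state, and partner B has taken up 0.36 e of charge at the transition state. Looking at a single atom, we set C4 with a charge of -0.02 e at the reactant end of the path beside C4 with a charge of 0.22 e at the transition state.

How high is the climb? Here the level is ωB97M-V/def2-TZVP//B3LYP-D3(BJ)/def2-SVP in the gas phase, energies are told in enthalpy and a barrier is measured from the separated molecules, save where something else is named. The calculation gives a barrier of 13.3 kcal/mol at ωB97M-V/def2-TZVP//B3LYP-D3(BJ)/def2-SVP in the gas phase, in enthalpy, above the separated molecules.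

Next we ask about the price of bending the partners. Here, the 18.4 kcal/mol of electronic energy to distort partner A, the 30.2 kcal/mol of electronic energy to distort partner B and the electronic interaction energy of -40.0 kcal/mol between them add up to the barrier of 8.6 kcal/mol in electronic energy above the separated molecules at B3LYP-D3(BJ)/def2-SVP in the gas phase. Which partner pays the greater share? The electronic distortion energy of partner B at B3LYP-D3(BJ)/def2-SVP in the gas phase, 30.2 kcal/mol, is larger than that of partner A, 18.4 kcal/mol.

And where does the step end? It ends with a -17.1 kcal/mol reaction energy at ωB97M-V/def2-TZVP//B3LYP-D3(BJ)/def2-SVP in the gas phase, in enthalpy, between the separate, relaxed molecules of the two sides.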